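`Clc1cccc([N:9]=[N+:6]=[N-:5])c1.N#C[C:1](C#N)=[CH2:8]>>N#C[C:1]1(C#N)[N:5]=[N:6][N:9](c2cccc(Cl)c2)[CH2:8]1`

`C[Si](C)(C)[N:9]=[N+:6]=[N-:5].N#C[C:1](C#N)=[CH2:8]>>C[Si](C)(C)[N:9]1[N:6]=[N:5][C:1](C#N)(C#N)[CH2:8]1`

The pair shown is made of two reactions of a single class: from left to right as drawn, a 1,3-dipolar cycloaddition of an azide to an alkene each time.

One group is swapped between the two drawings: the 3-chlorophenyl member carries a 3-chlorophenyl group on N9 of the azide, and the trimethylsilyl member carries a trimethylsilyl group on that atom. The left-hand side of each reaction holds two molecules, the azide and an alkene partner common to both members: a methylene end C8 double-bonded to C1, with two cyano groups on C1. The azide is a chain of three nitrogens, N9, N6 and N5, with a positive charge drawn on N6 and a negative charge on N5. The right-hand side of each reaction holds one molecule, a five-membered ring of C1, N5, N6, N9 and C8. In both members, two bonds form: N9-C8 and N5-C1. C8-C1 drops to a single bond. The nitrogen chain is drawn with two double bonds on the left-hand side and one on the right-hand side, between N5 and N6, with a single bond between N6 and N9 and the drawn charges gone. No atom is lost: the ring product holds every atom of both partners. The changed group sits directly on N9, an atom whose bonds change. On the left-hand side, N9 is the end of the azide chain that bears it; on the right-hand side, N9 is the ring atom bearing it, with N6 and C8 as ring neighbours. In the 3-chlorophenyl member, a carbon of the aromatic ring is bonded to N9, and the chlorine stands two ring carbons along from it. In the trimethylsilyl member, silicon is bonded to N9 and bears the three methyl groups.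

The same structures, those optimised at B3LYP-D3(BJ)/def2-SVP, are used at both levels; right-hand side less left-hand side, taken between the separate, relaxed molecules of the two sides: that is either member's reaction energy; gas phase and electronic energy are common to the four reaction energies; reaction energies are ranked with their signs, the more negative being the lower, and not ranked at 1.0 kcal/mol or less apart.

At B3LYP/def2-SVP the 3-chlorophenyl member shows a reaction energy of -10.0 kcal/mol, the trimethylsilyl member one of -5.3 kcal/mol, so that the 3-chlorophenyl member lies 4.7 kcal/mol lower.

The reaction energies at B3LYP-D3(BJ)/def2-SVP are -16.5 kcal/mol (the 3-chlorophenyl member) and -12.3 kcal/mol (the trimethylsilyl member); the 3-chlorophenyl member's reaction energy is the lower of the two, by 4.2 kcal/mol.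

The difference, the trimethylsilyl member's reaction energy less the 3-chlorophenyl member's, is what a formal exchange would cost or give: the trimethylsilyl member's reaction forwards together with the 3-chlorophenyl member's backwards.

Between B3LYP/def2-SVP and B3LYP-D3(BJ)/def2-SVP the shifts in reaction energy are -6.5 kcal/mol for the 3-chlorophenyl member, -7.0 kcal/mol for the trimethylsilyl member; the difference reads +4.7 kcal/mol at B3LYP/def2-SVP and +4.2 kcal/mol at B3LYP-D3(BJ)/def2-SVP and so changes by 0.5 kcal/mol.

For this class the count runs over 490 pairs, which draw on 505 reactions: 0.7 kcal/mol is the median size of a difference's change, 7.2 kcal/mol that of a reaction energy's shift; in eight pairs out of ten the change is 1.2 kcal/mol or less; a lower member can be named at B3LYP/def2-SVP in 353 pairs: at B3LYP-D3(BJ)/def2-SVP the same member is lower in 310, the other in none, and the call is too close in 43; this pair was itself counted.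

For a pair of the class that was not counted, the difference at B3LYP/def2-SVP is kept as the estimate at B3LYP-D3(BJ)/def2-SVP, with 1.2 kcal/mol either way covering eight cases out of ten; of the 353 ranked pairs the ranking survives in 310; one reaction energy alone shifts by 7.2 kcal/mol in the median, at least double the 0.7 kcal/mol of a difference; whether either level is right in itself, these counts do not say.

For this pair the rule is off by 0.5 kcal/mol, a miss within the 1.2 kcal/mol that covers eight pairs in ten; and the 3-chlorophenyl member keeps the lower reaction energy from B3LYP/def2-SVP to B3LYP-D3(BJ)/def2-SVP.

How often such an estimate holds was counted on some computed cases of the class; for further cases it may hold less often.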